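A: Start from the drawn reaction: `N[NH:2][CH2:4][C@H:1](N)[OH:8]>>N[NH:2][C@H:1](N)[CH2:4][OH:8]`. In the reactant, C1 carries an amino group and the hydroxyl oxygen O8, and its neighbour C4 is a methylene bearing N2, which itself carries a terminal amino group. In the product, C1 carries the amino group and N2, while C4 carries O8 as a hydroxyl group.

B: So what has to change?

A: C1-N2 and C4-O8 form, C1-O8 and C4-N2 break, and the reacting atoms form a ring of four atoms at the transition state.

B: What would one expect from those groups?

A: The forecaster reasoned that the amino group on C1 would push electron density into C1 as C1-O8 stretched. It expected N2 to lean toward C1 before C4-N2 had broken much. The forecaster concluded that C1-N2 would change before C4-N2.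

B: And the shape of the path?

A: It expected a stage of nitrogen bridging and then a stage of oxygen migration with C4-N2 giving way.

B: Where on the path would the transition state fall?

A: The forecaster judged the two ends similar in stability, so it expected a central transition state.

B: And the height?

A: The forecaster reasoned that two bonds to carbon would weaken at once with the new ones only partly made; it expected a barrier above that of ordinary substitutions.

Now the calculation. Throughout, energies are given in electronic energy at B3LYP-D3(BJ)/def2-SVP in the gas phase, unless something else is named, and a barrier is counted from the minimum at the reactant end of the path. Here by bond order is meant the Wiberg bond order in the IAO basis, by charge the IAO charge.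

B: How do C1-O8 and C4-N2 stand at a first point of the path?

A: In the calculation, 24% into the stretch of the path in which the bonds change, the electronic energy at B3LYP-D3(BJ)/def2-SVP in the gas phase stands at 58.9 kcal/mol above the minimum at the reactant end of the path; C1-N2 is 2.32 Å long (bond order 0.06), C4-O8 is 2.22 Å long (0.05), C1-O8 is 2.02 Å long (0.57), C4-N2 is 1.59 Å long (0.88).

B: Where does the transition state lie?

A: The blind forecast that the transition state would be central holds: the four forming and breaking bonds have made 51% of their change in bond order at the transition state, on average: by that measure (under 40% early, over 60% late) it is central; where it lies on the way, in per cent of the stretch, is another measure. Counted along the stretch, the transition state lies at 50% of the stretch of the path in which the bonds change.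

B: How high does the transition state stand?

A: The calculation gives a barrier in electronic energy above the minimum at the reactant end of the path at ωB97M-V/def2-TZVP//B3LYP-D3(BJ)/def2-SVP in the gas phase that comes to 94.9 kcal/mol. The path's own figure is a barrier in electronic energy above the minimum at the reactant end of the path at B3LYP-D3(BJ)/def2-SVP in the gas phase that comes to 92.5 kcal/mol. The blind forecast of 42.0 kcal/mol for the barrier in electronic energy above the minimum at the reactant end of the path at B3LYP-D3(BJ)/def2-SVP in the gas phase lies 50.5 kcal/mol under the calculated value.

B: Do the bonds change together or one after the other?

A: Along the path C1-N2 lags behind C1-O8. C1-O8 is half changed at 31% of the stretch of the path in which the bonds change, and C1-N2 is half changed at 65% of that stretch. Concerning C1-N2 and C4-N2, the blind forecast that C1-N2 would change before C4-N2 along the path has the numbers leaning against it: the bond orders early and late in the stretch put C4-N2 ahead, though not by enough on every measure for a firm call. The forecast that the path would run in two stages does not hold: along the path the bonds change in one stage.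

B: What of C1-N2 and C4-O8 near the close of the stretch?

A: Next, 97% into the stretch of the path in which the bonds change, the electronic energy at B3LYP-D3(BJ)/def2-SVP in the gas phase stands at 29.0 kcal/mol above the minimum at the reactant end of the path; C1-N2 is 1.75 Å long (bond order 0.81), C4-O8 is 1.42 Å long (0.95), C1-O8 is 2.41 Å long (0.03), C4-N2 is 2.32 Å long (0.03). The point at 97% of that stretch is not the path's end: its energy stands 24.3 kcal/mol above the minimum at the product end of the path. The step has a 4.7 kcal/mol reaction energy in electronic energy between the minima at the two ends of the path at B3LYP-D3(BJ)/def2-SVP in the gas phase. At this level the two ends lie further apart in energy than the forecaster judged, with the product the higher.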